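Student: Which bonds have to be made and broken in `CCO[C@@H](C)[CH:6]=[O+:9][BH3-:8]>>CCO[C@@H](C)[CH2:6][O:9][BH2:8]`?

Tutor: H8-C6 has to form and B8-H8 has to break. As drawn, from left to right, this step is a hydride shift from boron to carbon in the Lewis adduct of a borane and a carbonyl compound. Take the reactant, `[BH3-:8][O+:9]=[CH:6][C@H](C)OCC`. Its C6 is double-bonded to O9 and carries one hydrogen, and O9 bears a formal positive charge. O9 is also bonded to B8, which bears a formal negative charge and carries three hydrogens, H8 among them. The other neighbour of C6 is a stereocentre carrying a methyl group, an ethoxy group and a hydrogen. Now the product, `[BH2:8][O:9][CH2:6][C@H](C)OCC`, a neutral molecule with no formal charges. There C6-O9 drops to a single bond, and C6 is a methylene carbon with the former H8 as its second hydrogen. O9 links that carbon to B8, and B8 is left with two hydrogens.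

By reaction energy is meant the difference between the reactant and the product, each at its lowest located minimum; the energies are electronic, in the gas phase; only the level of the energy changes: the geometries are those of B3LYP-D3(BJ)/def2-SVP. This step's reaction energy is -41.0 kcal/mol at M06-2X/def2-TZVP and -38.9 kcal/mol at ωB97M-V/def2-TZVP: a shift of +2.1 kcal/mol. Among the 253 steps counted for this class, the median shift is +2.2 kcal/mol and eight of ten fall between +1.8 kcal/mol and +2.6 kcal/mol; this step is among those counted and lies inside that span. As to a further step of the class, the estimate of the reaction energy at ωB97M-V/def2-TZVP is the value at M06-2X/def2-TZVP plus 2.2 kcal/mol; the margin is 0.4 kcal/mol, that span's farthest reach from its median; the margin is on the shift between the two levels alone, not on how accurate either level is. Applied to this step, the rule turns -41.0 kcal/mol into -38.8 kcal/mol (plus 2.2 kcal/mol), where ωB97M-V/def2-TZVP gives -38.9 kcal/mol; the difference, 0.1 kcal/mol, is inside the margin.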